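We begin with what hangs on the reacting atoms in `NC(=O)[C:3](CCCC/[CH:9]=[CH:1]/[CH:7]=[CH2:5])=[CH2:2]>>NC(=O)[C@@:3]12CCCC[C@H:9]1[CH:1]=[CH:7][CH2:5][CH2:2]2`. C3 carries a primary amide group and a tether of four methylene units, and its neighbour C2 is a bare methylene end. C9, at the other end of the tether, bears one hydrogen and is double-bonded to C1; C1 is joined to C7, and C7 is double-bonded to the terminal carbon C5.

The step drawn here, read from left to right, is an intramolecular Diels-Alder reaction.

Two bonds form, C5-C2 and C9-C3. C7-C1 rises to a double bond. C5-C7 drops to a single bond, C1-C9 drops to a single bond, and C2-C3 drops to a single bond. The product as drawn has two six-membered rings that share one carbon-carbon bond.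

We take the saddle point and the minima on both sides as optimised at B3LYP-D3(BJ)/def2-SVP; every other level on our board is a single point on those geometries. The saddle point is trans at the ring fusion, and the carbonyl group on C3 is s-trans, with its oxygen on the side of its bond to C3 away from the double bond C2-C3.

What barrier does this level give for the step, and what reaction energy? And how far does each number differ when we keep those geometries and take other levels?

As we count here, barriers are counted from the reactant at its lowest located minimum; unless something else is named they are given in electronic energy, in the gas phase, at B3LYP-D3(BJ)/def2-SVP. For the climb to the saddle point, the calculation gives a barrier in electronic energy above the reactant at its lowest located minimum at B3LYP-D3(BJ)/def2-SVP in the gas phase that comes to 21.9 kcal/mol. Across the whole step we write down a reaction energy of -37.3 kcal/mol in electronic energy between the separate, relaxed molecules of the two sides at B3LYP-D3(BJ)/def2-SVP in the gas phase.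

Now we hold the basis set and turn to the functional, with B3LYP/def2-SVP as a single point. For the climb we now have a barrier in electronic energy above the reactant at its lowest located minimum at B3LYP/def2-SVP//B3LYP-D3(BJ)/def2-SVP in the gas phase that comes to 27.9 kcal/mol. Across the step we write a reaction energy of -32.2 kcal/mol in electronic energy between the separate, relaxed molecules of the two sides at B3LYP/def2-SVP//B3LYP-D3(BJ)/def2-SVP in the gas phase. Set against B3LYP-D3(BJ)/def2-SVP, B3LYP/def2-SVP//B3LYP-D3(BJ)/def2-SVP raises the barrier, counted from the reactant at its lowest located minimum, by 6.0 kcal/mol, both in electronic energy in the gas phase.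

Then the basis sets, with the functional of the geometry's level kept, and B3LYP-D3(BJ)/6-31G(d) comes next. Our single point yields a barrier in electronic energy above the reactant at its lowest located minimum at B3LYP-D3(BJ)/6-31G(d)//B3LYP-D3(BJ)/def2-SVP in the gas phase that comes to 21.6 kcal/mol. The step as a whole comes out with a reaction energy of -36.9 kcal/mol in electronic energy between the separate, relaxed molecules of the two sides at B3LYP-D3(BJ)/6-31G(d)//B3LYP-D3(BJ)/def2-SVP in the gas phase. Set against B3LYP-D3(BJ)/def2-SVP, B3LYP-D3(BJ)/6-31G(d)//B3LYP-D3(BJ)/def2-SVP moves the barrier, counted from the reactant at its lowest located minimum, by 0.3 kcal/mol, which counts as about the same, both in electronic energy in the gas phase.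

The remaining entry on the board is B3LYP-D3(BJ)/def2-TZVP. The climb there appears as a barrier in electronic energy above the reactant at its lowest located minimum at B3LYP-D3(BJ)/def2-TZVP//B3LYP-D3(BJ)/def2-SVP in the gas phase that comes to 24.4 kcal/mol. For the whole step we note a reaction energy of -31.0 kcal/mol in electronic energy between the separate, relaxed molecules of the two sides at B3LYP-D3(BJ)/def2-TZVP//B3LYP-D3(BJ)/def2-SVP in the gas phase. Set against B3LYP-D3(BJ)/def2-SVP, B3LYP-D3(BJ)/def2-TZVP//B3LYP-D3(BJ)/def2-SVP raises the barrier, counted from the reactant at its lowest located minimum, by 2.5 kcal/mol, both in electronic energy in the gas phase. Outside that comparison, ωB97M-V/def2-TZVP, which benchmarks usually find more accurate, gives this step a barrier of 27.2 kcal/mol and a reaction energy of -40.8 kcal/mol on the same geometries.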